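`C/[N+:7]([CH2-:6])=[CH:8]/[C:3](C)=O.COC(=O)OC[C:1]#[CH:5]>>COC(=O)OC[C:1]1=[CH:5][C@@H:8]([C:3](C)=O)[N:7](C)[CH2:6]1`

`C/[N+:7]([CH2-:6])=[CH:8]/[C:3](C)=O.c1coc(C[C:1]#[CH:5])n1>>C[N:7]1[CH2:6][C:1](Cc2ncco2)=[CH:5][C@@H:8]1[C:3](C)=O`

The two reactions drawn here belong to one class: read from left to right, each is a 1,3-dipolar cycloaddition of an azomethine ylide to an alkyne.

One group separates the two drawings: the methoxycarbonyloxy member has a methoxycarbonyloxy group where the oxazol-2-yl member has an oxazol-2-yl group. The methoxycarbonyloxy group is an oxygen joined to a carbonyl carbon that bears a methoxy group. The oxazol-2-yl group is a five-membered ring of three carbons, one oxygen and one nitrogen, attached through the carbon between the oxygen and the nitrogen. Each group stands on the methylene of a terminal alkyne, where C1 is the inner alkyne carbon and C5 the end carbon bearing hydrogen. That methylene is next to the reacting atom C1, and the changed group sits one atom further off. The other partner is the same in both reactions: an azomethine ylide in which N7 carries a positive charge and a methyl group, C6 is a methylene end with the negative charge, and C8 is double-bonded to N7 and bears an acetyl group through C3. In both reactions C8-C5 forms and C6-C1 forms, and no bond breaks as drawn. C5-C1, a triple bond in the alkyne, is a double bond in the product, and C8-N7, a double bond in the ylide, becomes a single bond. Each product carries no formal charges and holds a five-membered ring of four carbons and one nitrogen. The ring runs N7, C6, C1, C5, C8, with the acetyl group on C8, the methyl group on N7, and the methylene with the changed group on C1.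

Either member's barrier starts from the separated molecules; every barrier below is an electronic energy in the gas phase; a gap is called only where it is larger than 1.0 kcal/mol; the energies at both levels rest on the geometries optimised at B3LYP-D3(BJ)/def2-SVP.

At M06-2X/def2-TZVP, the methoxycarbonyloxy member has a barrier of 3.4 kcal/mol and the oxazol-2-yl member one of 5.3 kcal/mol, a gap of 1.9 kcal/mol with the methoxycarbonyloxy member as the lower.

The methoxycarbonyloxy member comes to a barrier of 2.9 kcal/mol at ωB97M-V/def2-TZVP, the oxazol-2-yl member to one of 4.6 kcal/mol; the methoxycarbonyloxy member's is the lower by 1.7 kcal/mol.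

The change from M06-2X/def2-TZVP to ωB97M-V/def2-TZVP moves the methoxycarbonyloxy member's barrier by -0.5 kcal/mol and the oxazol-2-yl member's by -0.7 kcal/mol; the gap between the two, counted as the oxazol-2-yl member's barrier less the methoxycarbonyloxy member's, changes from +1.9 kcal/mol to +1.7 kcal/mol, by 0.2 kcal/mol.

For the 178 pairs counted in this class, which 177 reactions make up, by size, the median move is 0.8 kcal/mol for a barrier and 0.2 kcal/mol for a gap, and eight gaps of ten move by 0.3 kcal/mol or less; the order that is called at M06-2X/def2-TZVP, in 111 pairs, stands at ωB97M-V/def2-TZVP in 104, is turned round in none and is too close to call in 7; this pair is among those counted.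

Turning to a further pair of the class, the gap at M06-2X/def2-TZVP carries over to ωB97M-V/def2-TZVP as it is, within 0.3 kcal/mol in eight cases of ten; a barrier by itself moves by 0.8 kcal/mol in the median, at least twice as far as a gap (0.2 kcal/mol); none of these numbers says how accurate either level is.

For this pair the gap's move is 0.2 kcal/mol: within the 0.3 kcal/mol that covers eight cases of ten; and the order stands: the lower barrier is the methoxycarbonyloxy member's at M06-2X/def2-TZVP and at ωB97M-V/def2-TZVP.

How often such an estimate holds was counted on some computed cases of the class; for further cases it may hold less often.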